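`C[C:2](=O)[O:9]/[CH:6]=[CH:7]\[CH:8]=[N:1]\c1cccc(C#N)c1>>C[C:2](=O)[N:1](c1cccc(C#N)c1)/[CH:8]=[CH:7]\[CH:6]=[O:9]`

`C[C:2](=O)[O:9]/[CH:6]=[CH:7]\[CH:8]=[N:1]\c1cccc(Cl)c1>>C[C:2](=O)[N:1](c1cccc(Cl)c1)/[CH:8]=[CH:7]\[CH:6]=[O:9]`

The pair shown is made of two reactions of a single class: each time, from left to right as drawn, a 1,5-shift of an acyl group from oxygen to nitrogen.

The 3-cyanophenyl member and the 3-chlorophenyl member differ in a single group, the aryl group on N1: its phenyl ring carries a cyano group in the 3-cyanophenyl member and a chlorine atom in the 3-chlorophenyl member, in each case meta to the ring carbon bound to N1. On the left-hand side of each reaction stands an open chain of five atoms, O9, C6, C7, C8 and N1, with an enol ester at the oxygen end and an imine at the nitrogen end; the acetyl carbon C2 is bound to O9. On the right-hand side stands an isomer built on the same chain, with an aldehyde at the oxygen end and an amide at the nitrogen end; the acetyl carbon C2 is bound to N1. The right-hand side has the N1-C2 bond, which the left-hand side lacks, and the O9-C2 bond is gone. N1-C8 drops to a single bond, and C7-C6 drops to a single bond. C8-C7 rises to a double bond, and C6-O9 rises to a double bond. On both sides the aryl group stands on N1, an atom whose bonds change. The cyano group or chlorine atom on that ring lies further off, four bonds from N1 on each side.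

A difference of 1.0 kcal/mol or less is too close to call; above that, the lower reaction energy is the more negative or less positive one; reactants and products keep the structures optimised at B3LYP-D3(BJ)/def2-SVP, where their harmonic frequencies are computed as well; the four reaction energies are computed at B3LYP-D3(BJ)/def2-SVP for the gas phase; a reaction energy is, for both members, the difference between the reactant and the product, each at its lowest located minimum, left-hand side subtracted from right-hand side; zero-point correction means adding, for each molecule, the energy that its harmonic vibrations keep at absolute zero.

Taken in electronic energy, the reaction energy is -3.2 kcal/mol in the 3-cyanophenyl member's case and -1.5 kcal/mol in the 3-chlorophenyl member's: a difference of 1.7 kcal/mol, and the 3-cyanophenyl member lies lower.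

In the zero-point-corrected energy the 3-cyanophenyl member shows a reaction energy of -2.9 kcal/mol, the 3-chlorophenyl member one of -1.1 kcal/mol, so that the 3-cyanophenyl member lies 1.8 kcal/mol lower.

The difference, the 3-chlorophenyl member's reaction energy less the 3-cyanophenyl member's, is itself a reaction energy: that of a formal exchange, the 3-chlorophenyl member's reaction run forwards and the 3-cyanophenyl member's run backwards.

The step from electronic energy to the zero-point-corrected energy changes the reaction energy of the 3-cyanophenyl member by +0.3 kcal/mol and that of the 3-chlorophenyl member by +0.4 kcal/mol: the difference goes from +1.7 kcal/mol to +1.8 kcal/mol, a change of 0.1 kcal/mol.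

In this class, where 169 pairs of 148 reactions are counted, one reaction energy shifts by 0.8 kcal/mol and a pair's difference by 0.2 kcal/mol (median sizes); in eight pairs out of ten the difference changes by 0.4 kcal/mol at most; 108 pairs can be ranked in electronic energy, and in the zero-point-corrected energy the ranking is unchanged in 103, reversed in none and lost, as too close, in 5; this pair is one of the pairs counted for the class.

For one more pair from the class, carry the difference in electronic energy over unchanged; eight times out of ten the difference in the zero-point-corrected energy lies within 0.4 kcal/mol of that; the ranking is kept in 103 of 108 ranked pairs; single reaction energies are shifted at least twice as much, 0.8 kcal/mol against 0.2 kcal/mol in the median; what is measured is the change of the kind of energy, not the error of the harmonic treatment.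

Carried over unchanged, this pair's difference would be off by 0.1 kcal/mol, within the 0.4 kcal/mol allowed; and the 3-cyanophenyl member keeps the lower reaction energy from electronic energy to the zero-point-corrected energy.

How often such an estimate holds was counted on some computed cases of the class; for further cases it may hold less often.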